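Study notes on one step, for later: `C/[N:3]=[C:4](\C)[O:9][c:5]1ccccc1C=O>>C[N:3]([C:4](C)=[O:9])[c:5]1ccccc1C=O`.

On first sight of these two structures the forecaster pictured one concerted shift of C5 from O9 to N3. The transition state would be a ring of N3, C4, O9 and C5, with C5 bridging nitrogen and oxygen.

The step drawn here, read from left to right, is a Chapman rearrangement.

Reading the drawing before anything else: C5 belongs to a benzene ring, and the ring carbon next to C5 carries the formyl group. N3 bears a methyl group and C4 bears another. As drawn, C5-N3 forms and C5-O9 breaks, while O9-C4 rises to a double bond and C4-N3 drops to a single bond.

The forecaster reasoned that the shift would be costly because N3 would reach C5 at a poor angle. It argued that the formyl group would ease that cost by drawing electron density out of the ring. It judged that the methyl group on N3 would keep the nitrogen reasonably nucleophilic. The methyl group on C4 was thought to play no part. On geometry, the forecaster reasoned that the ring would force the two partial bonds to comparable lengths. It concluded that the transition state should be central. It expected the forming bond to N3 to be slightly longer than the breaking bond to O9.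

Now the calculation, with lengths before energies. Starting on the oxygen side, the optimised structure has a C5-O9 distance of 1.37 Å at the reactant end of the path. The computed saddle structure has a C5-O9 distance of 1.56 Å at the transition state, and the forecast of 1.85 Å for C5-O9 is 0.29 Å longer than the calculated value.

On the nitrogen side the optimised structure has a C5-N3 distance of 1.76 Å. Here the forecast of 1.95 Å for C5-N3 is 0.19 Å longer than the calculated value. The path ends with a C5-N3 distance of 1.43 Å at the product end of the path.

Next question: how far has each bond come? By bond order is meant the Wiberg bond order in the IAO basis, by charge the IAO charge, at B3LYP-D3(BJ)/def2-SVP. The transition state carries a C5-N3 bond order of 0.56 at the transition state and a C5-O9 bond order of 0.72. Around C4 the same structure has an O9-C4 bond order of 1.21 and a C4-N3 bond order of 1.56. In terms of progress, C5-N3 stands at 56% of its change in bond order, and C5-O9 stands at 29% of its change in bond order. On average the two forming and breaking bonds stand at 43% of their change in bond order. The blind forecast that the transition state would be central holds: this is a central transition state. Bond by bond, C5-N3 is further along than C5-O9 at the transition state. The path runs in one stage.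

Energies last. The level is ωB97M-V/def2-TZVP//B3LYP-D3(BJ)/def2-SVP in the gas phase and the energies are given in free energy (harmonic, 1 M), unless something else is named; a barrier is counted from the reactant at its lowest located minimum. The computed step as a whole carries a reaction energy in free energy (harmonic, 1 M) between the separate, relaxed molecules of the two sides at ωB97M-V/def2-TZVP//B3LYP-D3(BJ)/def2-SVP in the gas phase that comes to -18.2 kcal/mol. For the climb the calculation gives a 31.6 kcal/mol barrier in free energy (harmonic, 1 M) above the reactant at its lowest located minimum at ωB97M-V/def2-TZVP//B3LYP-D3(BJ)/def2-SVP in the gas phase. The blind forecast of 37.0 kcal/mol for the barrier in free energy (harmonic, 1 M) above the reactant at its lowest located minimum at ωB97M-V/def2-TZVP//B3LYP-D3(BJ)/def2-SVP in the gas phase lies 5.4 kcal/mol over the calculated value.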